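`O=[N+]([O-])c1cc[c:7]([N+:2]#[C-:1])cc1`

C7-C1 has to form and C7-N2 has to break, and those are the two bonds that change in this step: `O=[N+]([O-])c1cc[c:7]([N+:2]#[C-:1])cc1>>O=[N+]([O-])c1cc[c:7]([C:1]#[N:2])cc1`. The reactant, `[C-:1]#[N+:2][c:7]1ccc([N+](=O)[O-])cc1`, is an aryl isocyanide. Ring carbon C7 holds the group through its nitrogen, N2, which carries a formal positive charge, and C1 is the end atom, with a formal negative charge. The product, `[N:2]#[C:1][c:7]1ccc([N+](=O)[O-])cc1`, is a nitrile. Ring carbon C7 now holds the same two atoms through C1, as a cyano group, and N2 is the end atom, with no formal charge. C1 and N2 are joined in both drawings. The nitro group stands on the ring carbon para to C7, and its bonds are the same on both sides of the arrow.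

A chemist looking at this sees a group turned end for end on a six-membered ring, with one molecule going in, one molecule coming out and the same atoms on both sides. Anyone planning around this step has a few plain questions. How high is the barrier? Where on the path does the transition state lie? Is there a resting point between the two ends? And do the two bonds change together, or one after the other?

Some ground rules for what comes next: unless something else is named, an energy here is an electronic energy at B3LYP-D3(BJ)/def2-SVP in the gas phase, and a barrier is counted from the minimum at the reactant end of the path. The bond orders are of Wiberg's kind, in the IAO basis.

On the climb, the things to look at are the contact C7-C1 and the bond C7-N2. 24% into the stretch of the path in which the bonds change, the electronic energy at B3LYP-D3(BJ)/def2-SVP in the gas phase stands at 30.7 kcal/mol above the minimum at the reactant end of the path; C7-C1 is 2.03 Å long (bond order 0.18), C7-N2 is 1.48 Å long (0.88).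

The top of the path is the next thing to ask about. The calculation finds a barrier in electronic energy above the minimum at the reactant end of the path at B3LYP-D3(BJ)/def2-SVP in the gas phase that comes to 42.6 kcal/mol. Right beside it stands a barrier in electronic energy above the minimum at the reactant end of the path at ωB97M-V/def2-TZVP//B3LYP-D3(BJ)/def2-SVP in the gas phase that comes to 37.5 kcal/mol.

Where does that top lie? The transition state lies at 61% of the stretch of the path in which the bonds change, and judged by how far the bond changes have come, the transition state is central.

Is there a resting point on the way? The path has a single stage.

Now the two bonds side by side: do they change together, or one after the other? C7-C1 is half changed at 53% of the stretch of the path in which the bonds change, and C7-N2 is half changed at 56% of that stretch.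

On the product side of the top, the same two bonds are the things to look at once again. 75% into the stretch of the path in which the bonds change, the electronic energy at B3LYP-D3(BJ)/def2-SVP in the gas phase stands at 39.4 kcal/mol above the minimum at the reactant end of the path; C7-C1 is 1.57 Å long (bond order 0.84), C7-N2 is 1.93 Å long (0.26).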